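`[H]/[N:2]=[CH:5]/C.[NH3:3]`

Today you get two small molecules and a chain of two computed steps, and we read each step off the drawings before we ask for any number. In step 1 C5-H3a and N2-N3 form and N3-H3a breaks. What does that leave behind? Look at the reactants. One is the imine `[H]/N=C/C`, with labels `[H]/[N:2]=[CH:5]/[CH3:7]`: N2 is doubly bonded to C5, and C5 carries the methyl carbon C7. The partner is ammonia, `N`, with labels `[NH3:3]`: N3 bears three hydrogens, and we call two of them H3b and H3a.

Now set the product beside them: `CCNN`, with labels `[NH2:3][NH:2][CH2:5][CH3:7]`. You read one molecule with four heavy atoms in a row: C7, C5, N2, N3. Which atoms of the imine hold the two new bonds? C5 holds the former H3a, and N2 holds N3. C5-N2 drops to a single bond. N3 has two hydrogens in the product, H3b among them. And which ring do the reacting atoms make at the saddle point? Count them: C5, N2, N3 and H3a, a ring of four atoms.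

How high does that saddle point stand? You need the conventions before any energy.

The energies are electronic energies, without zero-point or thermal corrections; the level is B3LYP-D3/TZVP, the medium the gas phase; a barrier counts from the side before its step, each molecule optimised on its own. Energies: the RGD1 data set's own, at B3LYP-D3/TZVP; bond orders and charges: ours, at B3LYP-D3(BJ)/def2-SVP on its geometries; the set tied each saddle point to its reaction by a trained classifier and reports no path followed from any of them at a DFT level.

With that said, the calculation finds a barrier of 84.9 kcal/mol for step 1. The step comes with a reaction energy of 12.3 kcal/mol for step 1, and the way back has a reverse barrier of 72.5 kcal/mol for step 1. What do the three changing bonds look like in that one picture? The optimised saddle point has 1.28 Å for C5-H3a and 2.11 Å for N2-N3 and 1.49 Å for N3-H3a at the saddle point of step 1. For bond orders you need one definition: by bond order is meant the Wiberg bond order in the IAO basis, by charge the IAO charge, at B3LYP-D3(BJ)/def2-SVP on the data set's geometries. On that scale you find a bond order of 0.53 for C5-H3a at the saddle point of step 1, a bond order of 0.66 for N2-N3 and a bond order of 0.39 for N3-H3a. The carbon-nitrogen bond of the imine shows a bond order of 1.31 for C5-N2.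

Before you carry any label onward, one note.

Our convention, and no finding, settles which of several like atoms carries a label into the next step; apart from that an atom keeps its label through the whole chain.

On to the second step. In step 2 C7-H3b forms and C5-C7 and N3-H3b break. The reactant is the ethylhydrazine you have drawn a moment ago, `[CH3:7][CH2:5][NH:2][NH2:3]`. Where do the reacting atoms sit in it? C7 is the methyl carbon at one tip of the row, and H3b sits on N3 at the opposite tip. Between them stand C5 and N2. Which ring do the reacting atoms form at the saddle point? C7, C5, N2, N3 and H3b: a ring of five atoms.

The product side has two molecules. One is methane, `C`, with labels `[CH4:7]`: C7 bears the former H3b, and C5 is not among its neighbours. The partner is `[H]/N=[NH+]\[CH2-]`, with labels `[H]/[N:3]=[NH+:2]\[CH2-:5]`. You read three heavy atoms in a row, N3, N2 and C5, with a formal positive charge on N2 and a formal negative charge on C5. N2-N3 rises to a double bond. N3 carries one hydrogen, N2 carries one, and C5 carries two, the former H3a among them.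

What does this step cost? Computed here is a barrier of 72.2 kcal/mol for step 2. It comes with a reaction energy of 28.5 kcal/mol for step 2, and the way back has a reverse barrier of 43.7 kcal/mol for step 2. The geometry of the five-atom ring shows 1.49 Å for C7-H3b and 2.50 Å for C5-C7 and 1.25 Å for N3-H3b at the saddle point of step 2. The three bonds named at the opening of this step carry a bond order of 0.42 for C7-H3b, a bond order of 0.38 for C5-C7 and a bond order of 0.54 for N3-H3b. The two bonds between the remaining heavy atoms show a bond order of 1.42 for C5-N2 and a bond order of 1.11 for N2-N3.

Now lay both steps end to end: what does the energy profile look like as a whole?

This chain is our joining of separate entries of the data set: one entry's product is the next entry's reactant, and its energies in the two entries agree within 0.05 kcal/mol. Whether a molecule would take this road is not something that the numbers say.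

Compare the two saddle points: step 1's barrier, 84.9 kcal/mol, is the largest, but the rise from the starting molecules to step 2's saddle point, 84.5 kcal/mol, lies within 3.0 kcal/mol of it: no step of this chain is called the slowest. As for the rises, the largest rise of this chain, 84.9 kcal/mol, runs from the starting molecules to the saddle point of step 1. Look at the last side: this chain ends 40.8 kcal/mol above the starting molecules. For the second saddle point you can check the bookkeeping yourself: step 2's barrier, 72.2 kcal/mol, is counted from the product of step 1, which lies 12.3 kcal/mol above the starting molecules: so the saddle point of step 2 lies 84.5 kcal/mol above the starting molecules. And at the top, the highest point of this chain is the saddle point of step 1, 84.9 kcal/mol above the starting molecules.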